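`COCc1cccc([C:5]#[N+:3][S-:7])c1.Cl[C:8]#[CH:4]`

What has to happen at C5-C8, S7-C4, C5-N3 and C8-C4 for `COCc1cccc([C:5]#[N+:3][S-:7])c1.Cl[C:8]#[CH:4]>>COCc1cccc(-[c:5]2[n:3][s:7][cH:4][c:8]2Cl)c1` to run from left to right, and how high is the barrier of this step? As drawn, from left to right, this step is a 1,3-dipolar cycloaddition of a nitrile sulfide to an alkyne.

Two bonds have to be made, C5-C8 and S7-C4, and neither exists in the reactants. No bond has to break outright: C5-N3 and C8-C4 keep their atoms and give up the triple bond drawn for each on the left.

On the left, `COCc1cccc([C:5]#[N+:3][S-:7])c1` is the nitrile sulfide. Its chain of three reacting atoms runs C5, N3, S7. C5 is triply bonded to N3, N3 carries the formal positive charge, and S7, singly bonded to N3, carries the formal negative charge. The two ends of this chain are C5 and S7. C5 also bears a benzene ring, and that ring carries a methoxymethyl group in the meta position to C5. The other molecule, `[CH:4]#[C:8]Cl`, is a terminal alkyne of two carbons: C8 carries chlorine, C4 carries hydrogen, and a triple bond joins them. The new bonds pair C5 with C8 and S7 with C4.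

The product, `COCc1cccc(-[c:5]2[n:3][s:7][cH:4][c:8]2Cl)c1`, holds a new five-membered ring of C5, N3, S7, C4 and C8, and the formal charges are gone. In it C5 bears the benzene ring, C8 the chlorine and C4 the hydrogen, and the methoxymethyl group is untouched.

B3LYP-D3(BJ)/def2-SVP, gas phase, for energies, geometries and harmonic frequencies alike; in this class two molecules meet at the saddle point, and both barriers count from the separated molecules. Added here is the change in zero-point energy, the energy that a molecule's vibrations keep even at absolute zero. The barrier goes from 7.7 kcal/mol in electronic energy to 8.1 kcal/mol with zero-point energy: by +0.4 kcal/mol. In the 337 reactions counted for this class the median correction is +0.5 kcal/mol, four in five from +0.3 kcal/mol to +0.8 kcal/mol. Among these reactions a correction of +0.5 kcal/mol brought the electronic barrier to the one with zero-point energy, within a margin of 0.3 kcal/mol, in at least four cases in five. For this reaction the sum is 8.2 kcal/mol, the computed barrier 8.1 kcal/mol: a gap of 0.1 kcal/mol, inside the margin.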